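`C[N+:3](=[CH2:7])[C-:1](CC#N)[CH:9]=[C:2](C)[CH3:8]`

One bond has to form, H8-C7, and one has to break, H8-C8, in `C[N+:3](=[CH2:7])[C-:1](CC#N)[CH:9]=[C:2](C)[CH3:8]>>C[N:3]([CH3:7])/[C:1](CC#N)=[CH:9]\[C:2](C)=[CH2:8]`. The step drawn here, read from left to right, is a [1,6] shift of hydrogen from a methyl group, cis to the dipole on the far carbon of the vinyl group, to the methylene end of a vinyl azomethine ylide, giving an N-methyl-1-aminodiene. What else do the drawn structures demand? On the left, N3 carries the positive formal charge, a methyl group and a double bond to C7, while C1 carries the negative formal charge and the cyanomethyl group. C9 links C1 to C2, and C2 holds two methyl groups, one of them containing C8. Going across, N3-C7 drops to a single bond and C2-C9 drops to a single bond, while C9-C1 rises to a double bond and C8-C2 rises to a double bond. Three things need settling: where H8 stands at the saddle point, how far each bond has come, and what charge H8 carries on its way across.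

Is there a saddle point for this transfer at all? The optimised structure has a single imaginary frequency of 920i cm-1. Where does H8 stand? At the reactant end it is attached to C8, with H8-C8 at 1.12 Å at the reactant end of the path. The saddle point has H8-C7 at 1.51 Å and H8-C8 at 1.28 Å at the transition state. The product carries H8-C7 at 1.11 Å at the product end of the path.

Lengths of two different bonds still leave the progress of each one open. For that measure, bond orders are Wiberg bond orders in the IAO basis and charges are IAO charges, at B3LYP-D3(BJ)/def2-SVP. The saddle point has an H8-C7 bond order of 0.36 at the transition state and an H8-C8 bond order of 0.58. Which of the two has come further? H8-C7 has made 35% of its change in bond order, and H8-C8 has made 36% of its change in bond order. At the transition state, H8-C8 and H8-C7 are about equally far along. And the bonds of the chain? Of those drawn double on the right, the saddle point shows a C9-C1 bond order of 1.37 at the transition state and a C8-C2 bond order of 1.27. Of those drawn double on the left, it shows a C2-C9 bond order of 1.45 and an N3-C7 bond order of 1.22. Where does all this place the saddle point between reactant and product? The transition state is early, and along the path the bonds change in one stage.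

Does the hydrogen cross with a charge of its own? The calculation has H8 with a charge of 0.13 e at the reactant end of the path and H8 with a charge of 0.14 e at the transition state. Its new partner shows C7 with a charge of -0.33 e at the reactant end of the path and C7 with a charge of -0.30 e at the transition state.

Now the height, which needs a convention: energies are given in electronic energy at ωB97X-D/def2-SVP//B3LYP-D3(BJ)/def2-SVP in the gas phase and a barrier is counted from the reactant at its lowest located minimum, unless something else is named. How much of that height hangs on the method? With the saddle point and the minima on both sides kept as optimised at B3LYP-D3(BJ)/def2-SVP, the barrier in electronic energy above the reactant at its lowest located minimum in the gas phase comes to 7.2 kcal/mol at B3LYP-D3(BJ)/def2-SVP, 8.1 kcal/mol at B3LYP/6-31G(d), 7.5 kcal/mol at B3LYP-D3(BJ)/6-31G(d), 9.4 kcal/mol at B3LYP-D3(BJ)/def2-TZVP and 6.8 kcal/mol at ωB97X-D/def2-SVP. And what does a continuum medium do to it? Going from the gas phase to the SMD (solvation model based on density) continuum model of acetonitrile at B3LYP-D3(BJ)/def2-SVP, in electronic energy, moves the barrier, counted from the reactant at its lowest located minimum, by 0.1 kcal/mol: the two values count as about the same. Where does the step end? Its end point carries a reaction energy that comes to -22.8 kcal/mol in electronic energy between the reactant and the product, each at its lowest located minimum at ωB97X-D/def2-SVP//B3LYP-D3(BJ)/def2-SVP in the gas phase.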